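`c1cc(/[CH:7]=[CH:4]\[CH2:8][SiH3:9])co1`

Si9-C7 is the new bond that forms and Si9-C8 is the bond that breaks; in the same step, C8-C4 rises to a double bond and C4-C7 drops to a single bond. The labelled reaction is `c1cc(/[CH:7]=[CH:4]\[CH2:8][SiH3:9])co1>>c1cc([C@@H:7]([SiH3:9])[CH:4]=[CH2:8])co1`. The reactant, `[SiH3:9][CH2:8]/[CH:4]=[CH:7]\c1ccoc1`, is a neutral molecule in which a chain of three carbons, C7, C4 and C8, links a furan ring to silicon. The furan ring has five atoms, four carbons and one oxygen. C7 carries one hydrogen and this ring, joined through a ring carbon that has no bond to the oxygen. C4, the middle atom of the chain, carries one hydrogen. C8 is a methylene carbon with two hydrogens, and Si9 is bonded to it. Si9 carries three hydrogens and no other group. As drawn, the furan ring and C8 stand cis across the C4-C7 double bond, and the reactant has no stereocentre.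

The product, `[CH2:8]=[CH:4][C@H:7]([SiH3:9])c1ccoc1`, has the same atoms in a new arrangement. Si9 sits on C7 and keeps its three hydrogens. The furan ring stays on C7, joined through the same ring carbon. C7 therefore bears four different groups: its hydrogen, the silyl group, the furan ring and C4. It is a stereocentre in the product, drawn as one enantiomer. C4 and C8 make up a vinyl group on C7, with C8 as its methylene end, still holding two hydrogens. C4 keeps its one hydrogen, and each hydrogen stays on the atom that held it in the reactant.

33 reactions that we have computed ourselves make up a card of this reaction's class: each, as drawn, a 1,3-silyl shift of an allylsilane, each with a path that joins its two ends; all of them start from an (E)- or (Z)-3-substituted allylsilane with three hydrogens on silicon, an (E)-3-substituted allyldimethylsilane, or an (E)-crotylsilane with two hydrogens and an aryl or tert-butyl group on silicon; the same holds of this reaction, which is not one of them. At ωB97M-V/def2-TZVP//B3LYP-D3(BJ)/def2-SVP in the gas phase, all energies are electronic; a barrier counts from the minimum at the reactant end of the path. Eight of ten barriers of the card lie between 45.4 kcal/mol and 49.9 kcal/mol; the median, 47.1 kcal/mol, is the estimate for this reaction. How far such an estimate carries, the members show: left out in turn and given the median of the others, they are missed by 1.8 kcal/mol on the mean; for 76% of them the estimate lies within two kcal/mol. For this reaction the calculation gives a barrier of 48.4 kcal/mol. This barrier lies inside the span in which eight of ten of the card's barriers lie. The estimate missed by 1.3 kcal/mol, too low; that is about as large as the card's mean error of 1.8 kcal/mol. At the saddle point, Si9-C7: between 2.29 Å and 2.40 Å in eight of ten of the card's reactions, 2.36 Å in their median, which is the estimate, 2.41 Å in the calculation, 0.05 Å apart; Si9-C8: between 2.33 Å and 2.49 Å in eight of ten of the card's reactions, 2.37 Å in their median, which is the estimate, 2.43 Å in the calculation, 0.06 Å apart. The saddle point is central, judged by how far the bond changes have come.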